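Pair of reactions, as drawn. The methoxymethyl member: `[N-:4]=[N+:1]=[O:5].COC[CH:7]=[C:2](C)C>>COC[C@@H:7]1[O:5][N:1]=[N:4][C:2]1(C)C`. The isobutyl member: `[N-:4]=[N+:1]=[O:5].CC(C)C[CH:7]=[C:2](C)C>>CC(C)C[C@@H:7]1[O:5][N:1]=[N:4][C:2]1(C)C`. The two reactions shown share their class: either one, taken from left to right as drawn, is a 1,3-dipolar cycloaddition of nitrous oxide to an alkene.

Same in both: the left-hand side holds two separate molecules, nitrous oxide and an alkene. Nitrous oxide is the chain N4, N1, O5, with the positive formal charge on N1 and the negative one on N4. The alkene has its double bond between C7 and C2; C2 carries two methyl groups, C7 one hydrogen and one other group. The right-hand side is a single neutral molecule, a five-membered ring running C7, O5, N1, N4, C2 and back to C7. Two bonds form, in both reactions: O5-C7 and N4-C2. Nothing breaks outright. C7-C2 drops to a single bond, and so does O5-N1, and the formal charges on N1 and N4 are gone. The one group that is changed stands on C7: methoxymethyl in the methoxymethyl member, isobutyl in the isobutyl member. C7 is itself an atom whose bonds change, so on the left-hand side the group sits directly on an alkene carbon, and on the right-hand side directly on the ring carbon bonded to O5 and C2.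

In the solvent model no structure is relaxed again: reactants and products stand as optimised in the gas phase; neither the kind of energy nor the level changes: each number is an electronic reaction energy at B3LYP-D3(BJ)/def2-SVP; a reaction energy is, for both members, the difference between the separate, relaxed molecules of the two sides, left-hand side subtracted from right-hand side; lower means further towards the negative; at 1.0 kcal/mol or less apart, two reaction energies are too close to call. Taken in the gas phase, the reaction energy is -10.6 kcal/mol in the methoxymethyl member's case and -8.7 kcal/mol in the isobutyl member's; the difference comes to 1.9 kcal/mol, and the lower value belongs to the methoxymethyl member. The methoxymethyl member has a reaction energy of -11.3 kcal/mol in a conductor-like polarizable continuum model of toluene, the isobutyl member one of -10.1 kcal/mol, so that the methoxymethyl member lies 1.2 kcal/mol lower. The difference, the isobutyl member's reaction energy less the methoxymethyl member's, is what a formal exchange would cost or give: the isobutyl member's reaction forwards together with the methoxymethyl member's backwards. The shifts from the gas phase to the conductor-like model of toluene are -0.7 kcal/mol (the methoxymethyl member) and -1.4 kcal/mol (the isobutyl member): the difference goes from +1.9 kcal/mol to +1.2 kcal/mol, a change of 0.7 kcal/mol. From 211 reactions of this class 242 pairs were formed and counted: by size, reaction energies shift by 1.0 kcal/mol in the median and differences change by 0.3 kcal/mol; eight in ten differences change by no more than 0.6 kcal/mol; a lower member is named in the gas phase in 177 pairs; in the conductor-like model of toluene that member stays lower in 166, gives way in none, and the call is too close in 11; this pair was itself counted for the class. For a pair of the class that was not counted, the difference in the gas phase serves as the estimate in the conductor-like model of toluene, to within 0.6 kcal/mol eight times out of ten; of the 177 ranked pairs the ranking survives in 166; single reaction energies are shifted at least twice as much, 1.0 kcal/mol against 0.3 kcal/mol in the median; the 0.6 kcal/mol reflects how the differences scatter, not how accurate the continuum model is. Held against that rule, this pair's difference changes by 0.7 kcal/mol, outside the rule's 0.6 kcal/mol; and the methoxymethyl member keeps the lower reaction energy from the gas phase to the conductor-like model of toluene.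

How often such an estimate holds was counted on some computed cases of the class; for further cases it may hold less often.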